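Notes to self on `Br[c:7]1[cH:5][cH:6]o[cH:4]1.C[N:9]=[O:3]>>C[N:9]1[C@H:4]2O[C@H:6]([CH:5]=[C:7]2Br)[O:3]1`. Start with what the drawing shows. The five-membered ring `Br[c:7]1[cH:5][cH:6]o[cH:4]1` carries bromine on C7. C7 is bonded to C4 and to C5, and both C4 and C6 are bonded to the ring oxygen. The partner `C[N:9]=[O:3]` has a methyl group on N9, and N9 is double-bonded to O3. In the product `C[N:9]1[O:3][C@H:6]2[CH:5]=[C:7](Br)[C@@H:4]1O2` there are two new bonds: C4-N9 forms and C6-O3 forms. C7-C5 rises to a double bond. C4-C7 drops to a single bond, C5-C6 drops to a single bond, N9-O3 drops to a single bond. The old ring oxygen ends up as a bridge between C4 and C6. The reacting atoms form a ring of six atoms at the transition state, and the path treated here is the endo one.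

Before any number, the reasoning from structure alone. The forecaster reasoned that the five-membered ring would be a reluctant four-atom partner, so the climb should exceed that of an open-chain analogue. It thought the nitrogen-oxygen double bond weak and eager to react, which should pull the climb back. The forecaster judged that bromine would make the neighbouring carbon somewhat poorer as a nucleophile. For the energy of reaction, the forecaster argued that two pi bonds would be traded for two sigma bonds, and that the cost of giving up the ring's stabilisation and of building the bicyclic frame should cancel part of the gain.

Convention for these notes: what follows is electronic energy at ωB97M-V/def2-TZVP on geometries from B3LYP-D3(BJ)/def2-SVP in the gas phase wherever nothing else is named, with each barrier counted from the separated molecules. For the saddle point the calculation finds a barrier of 18.5 kcal/mol in electronic energy above the separated molecules at ωB97M-V/def2-TZVP//B3LYP-D3(BJ)/def2-SVP in the gas phase. The blind forecast of 17.0 kcal/mol for the barrier in electronic energy above the separated molecules at ωB97M-V/def2-TZVP//B3LYP-D3(BJ)/def2-SVP in the gas phase was 1.5 kcal/mol too low, which counts as a hit. On the balance between the two sides: the blind forecast of -9.0 kcal/mol for the reaction energy in electronic energy between the separate, relaxed molecules of the two sides at ωB97M-V/def2-TZVP//B3LYP-D3(BJ)/def2-SVP in the gas phase was 0.6 kcal/mol too low, which counts as a hit.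

Now the same saddle point in other kinds of energy. Zero-point energy is the vibrational energy that a molecule keeps even in its lowest vibrational state. With it included one gets a barrier of 20.8 kcal/mol in electronic energy with zero-point energy above the separated molecules at ωB97M-V/def2-TZVP//B3LYP-D3(BJ)/def2-SVP in the gas phase. The enthalpy version is a barrier of 19.7 kcal/mol in enthalpy above the separated molecules at ωB97M-V/def2-TZVP//B3LYP-D3(BJ)/def2-SVP in the gas phase. Then comes a barrier of 34.1 kcal/mol in free energy (harmonic, 1 atm) above the separated molecules at ωB97M-V/def2-TZVP//B3LYP-D3(BJ)/def2-SVP in the gas phase. As a correction, going from electronic energy to free energy (harmonic, 1 atm) at B3LYP-D3(BJ)/def2-SVP in the gas phase raises the barrier, counted from the separated molecules, by 15.6 kcal/mol. Treating the low modes differently leaves a barrier of 34.2 kcal/mol in free energy (low modes after Grimme, 1 atm) above the separated molecules at ωB97M-V/def2-TZVP//B3LYP-D3(BJ)/def2-SVP in the gas phase. Changing the standard state yields a barrier of 32.3 kcal/mol in free energy (harmonic, 1 M) above the separated molecules at ωB97M-V/def2-TZVP//B3LYP-D3(BJ)/def2-SVP in the gas phase.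

Last, the level of theory: keeping the structures of the saddle point and of the minima on both sides as B3LYP-D3(BJ)/def2-SVP gave them, the barrier in electronic energy above the separated molecules in the gas phase is 12.4 kcal/mol at B3LYP-D3(BJ)/def2-SVP, 18.7 kcal/mol at B3LYP/6-31G(d), 15.8 kcal/mol at M06-2X/6-31G(d), 11.9 kcal/mol at PBE0-D3(BJ)/def2-TZVP and 18.5 kcal/mol at ωB97M-V/def2-TZVP. Against the geometry's own level, going from B3LYP-D3(BJ)/def2-SVP to B3LYP/6-31G(d)//B3LYP-D3(BJ)/def2-SVP, in electronic energy in the gas phase, raises the barrier, counted from the separated molecules, by 6.3 kcal/mol. Likewise, going from B3LYP-D3(BJ)/def2-SVP to M06-2X/6-31G(d)//B3LYP-D3(BJ)/def2-SVP, in electronic energy in the gas phase, raises the barrier, counted from the separated molecules, by 3.4 kcal/mol. And going from B3LYP-D3(BJ)/def2-SVP to PBE0-D3(BJ)/def2-TZVP//B3LYP-D3(BJ)/def2-SVP, in electronic energy in the gas phase, moves the barrier, counted from the separated molecules, by 0.5 kcal/mol, which counts as about the same.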